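I start from the drawing: `C[CH:2]([O:1][NH:6]O)[CH:3](C)C>>C[CH-:2]/[O+:1]=[N:6]\O.C[CH2:3]C`. The forecaster thought of the product side straight away. The forecaster mistook C2, which is one end of a conjugated dipole and shares its charge with N6, for a bare secondary carbanion, and reasoned that such a carbanion would be very poorly stabilized. It reasoned that the methyl group on C2 would only destabilize that carbanion. The hydroxyl on N6 should do little to help.

I pause to read the atoms. In the reactant, C2 carries a methyl group, O1 and C3. C3 carries two methyl groups. O1 is joined to N6, and N6 carries a hydroxyl group and H6. Three bonds matter most. C2-C3 breaks. N6-H6 breaks. C3-H6 forms. So H6 moves from N6 to C3, and C3 leaves with its two methyl groups as `CCC`. The other fragment is `C[CH-:2]/[O+:1]=[N:6]\O`, drawn with a negative charge on C2 and a positive charge on O1.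

Back to the forecast. The forecaster concluded that the step would be strongly uphill. The forecaster reasoned that such a step should have a transition state close to the product. The forecaster thought the hydrogen transfer would be demanding as well, since the receiving carbon was a breaking-bond terminus. The forecaster expected a barrier near the cost of a full homolysis of a carbon-carbon bond. The forecaster pictured C2-C3 as essentially broken at the transition state. It thought C3-H6 would be nearly formed there and only modestly longer than a normal bond. The forecaster concluded that the transition state would be late.

Now I turn to the calculation, and I begin at the saddle point. The optimised structure has a single imaginary frequency of 1091i cm-1. What moves in that mode? Of the stretching of the three forming and breaking bonds in the imaginary mode, N6-H6 makes up 53%. Beside it, of the stretching of the three forming and breaking bonds in the imaginary mode, C3-H6 makes up 46%. And of the stretching of the three forming and breaking bonds in the imaginary mode, C2-C3 makes up 2%. The motion is clear, so I go to the distances, one bond at a time.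

I begin with the bond that forms. The path ends with C3-H6 measuring 1.10 Å at the product end of the path, and the saddle point has C3-H6 measuring 1.28 Å at the transition state. The forecast of 1.35 Å for C3-H6 was 0.07 Å too long, which counts as a hit.

Now the carbon-carbon bond that breaks. The path starts with C2-C3 measuring 1.55 Å at the reactant end of the path, and the saddle point has C2-C3 measuring 2.36 Å at the transition state. The forecast of 2.25 Å for C2-C3 was 0.11 Å too short, which counts as a hit.

That leaves the bond from nitrogen to H6. The path starts with N6-H6 measuring 1.02 Å at the reactant end of the path, and the saddle point has N6-H6 measuring 1.42 Å at the transition state.

Distances alone leave one question open. How far has each bond come? By bond order is meant the Wiberg bond order in the IAO basis, by charge the IAO charge, at B3LYP-D3(BJ)/def2-SVP. For the forming bond, the saddle point has a bond order of 0.55 for C3-H6 at the transition state. C3-H6 has covered 58% of the way to its product bond order. Two bonds break here. The bond order of C2-C3 at the transition state, 0.32, and that of N6-H6, 0.36, are about the same. C2-C3 has covered 68% of the way to its product bond order at the transition state. N6-H6 has covered 60% of the way to its product bond order. Now I compare the two ends of the moving hydrogen. At the transition state, N6-H6 and C3-H6 are about equally far along. Between C2 and O1, the saddle point has a bond order of 1.26 for C2-O1 at the transition state.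

I want the whole step in one view now. On average the three forming and breaking bonds stand at 62% of their change in bond order. I also note a synchronicity of 0.95 at the transition state. The path has a single stage. That brings me to where the saddle point stands on the path. The blind forecast that the transition state would be late holds: the saddle point is late.

Charges come next, each atom set beside itself. For the carbon that receives the hydrogen, I set C3 with a charge of -0.10 e at the reactant end of the path beside C3 with a charge of -0.22 e at the transition state. For the hydrogen, I set H6 with a charge of 0.24 e at the reactant end of the path beside H6 with a charge of 0.18 e at the transition state. For the nitrogen, I set N6 with a charge of -0.05 e at the reactant end of the path beside N6 with a charge of -0.12 e at the transition state.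

Only the energy remains. Unless something else is named, an energy here is an electronic energy at ωB97M-V/def2-TZVP on geometries from B3LYP-D3(BJ)/def2-SVP in the gas phase, and a barrier is counted from the minimum at the reactant end of the path. I take the two ends of the path, and the step has a reaction energy in electronic energy between the minima at the two ends of the path at ωB97M-V/def2-TZVP//B3LYP-D3(BJ)/def2-SVP in the gas phase that comes to 54.0 kcal/mol. Now the height of the saddle point. Keeping the structures of the saddle point and of the minima on both sides as B3LYP-D3(BJ)/def2-SVP gave them, the barrier in electronic energy above the minimum at the reactant end of the path in the gas phase is 75.0 kcal/mol at B3LYP-D3(BJ)/def2-SVP, 82.9 kcal/mol at M06-2X/def2-TZVP and 81.8 kcal/mol at ωB97M-V/def2-TZVP. The blind forecast of 68.0 kcal/mol for the barrier in electronic energy above the minimum at the reactant end of the path at ωB97M-V/def2-TZVP//B3LYP-D3(BJ)/def2-SVP in the gas phase was 13.8 kcal/mol too low.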